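`O=[N+]([O-])c1ccc([C:3]#[N+:9][O-:6])cc1.Cl[CH:8]=[CH2:5]>>O=[N+]([O-])c1ccc([C:3]2=[N:9][O:6][CH2:5][C@@H:8]2Cl)cc1`

`COc1ccccc1[C:3]#[N+:9][O-:6].Cl[CH:8]=[CH2:5]>>COc1ccccc1[C:3]1=[N:9][O:6][CH2:5][C@H:8]1Cl`

The two reactions shown share their class: either one, taken from left to right as drawn, is a 1,3-dipolar cycloaddition of a nitrile oxide to an alkene.

One thing separates the 4-nitrophenyl member from the 2-methoxyphenyl member: the aryl group on C3. In the 4-nitrophenyl member, that group is a benzene ring with a nitro group on the ring carbon opposite the one bonded to C3. In the 2-methoxyphenyl member, it is a benzene ring with a methoxy group on the ring carbon next to the one bonded to C3.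

The left-hand side of each reaction has two separate molecules. One is the nitrile oxide, a chain of C3, N9 and O6 with a plus charge on N9 and a minus charge on O6. The other is chloroethene, the same molecule in both members, with the chlorine on C8 and C5 as its methylene end. The right-hand side has one molecule, a ring of five atoms running C3, N9, O6, C5, C8, with no formal charges on those atoms.

Two bonds are new: C3-C8 and O6-C5. No link between two atoms is gone outright. C8-C5, a double bond on the left, drops to a single bond. C3-N9, drawn triple on the left, is drawn double on the right.

On both sides the aryl group is bonded to C3, so it sits directly on an atom whose bonds change. The nitro and methoxy groups sit further off, out on that aryl ring.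

A reaction energy is, for both members, the difference between the separate, relaxed molecules of the two sides, left-hand side subtracted from right-hand side; reaction energies are ranked with their signs, the more negative being the lower, and not ranked at 1.0 kcal/mol or less apart; the four numbers rest on the structures optimised at B3LYP-D3(BJ)/def2-SVP; only the level changes; the reaction energies stay electronic and in the gas phase.

The reaction energies at M06-2X/def2-TZVP are -46.0 kcal/mol (the 4-nitrophenyl member) and -43.3 kcal/mol (the 2-methoxyphenyl member): the 4-nitrophenyl member is lower in reaction energy by 2.7 kcal/mol.

At ωB97M-V/def2-TZVP the 4-nitrophenyl member shows a reaction energy of -49.7 kcal/mol, the 2-methoxyphenyl member one of -47.2 kcal/mol; the 4-nitrophenyl member's reaction energy is the lower of the two, by 2.5 kcal/mol.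

Subtracting the 4-nitrophenyl member's reaction energy from the 2-methoxyphenyl member's gives the energy of a formal exchange: the 2-methoxyphenyl member's reaction forwards, the 4-nitrophenyl member's backwards.

The 4-nitrophenyl member's reaction energy shifts by -3.7 kcal/mol between M06-2X/def2-TZVP and ωB97M-V/def2-TZVP; the 2-methoxyphenyl member's shifts by -3.9 kcal/mol; the difference between the two changes by 0.2 kcal/mol, from +2.7 kcal/mol to +2.5 kcal/mol.

Within the class (935 counted pairs from 1,017 reactions), one reaction energy shifts by 4.2 kcal/mol and a pair's difference by 0.3 kcal/mol (median sizes); in eight pairs out of ten the difference changes by 0.6 kcal/mol at most; a lower member can be named at M06-2X/def2-TZVP in 644 pairs: at ωB97M-V/def2-TZVP the same member is lower in 606, the other in none, and the call is too close in 38; this pair is one of the pairs counted for the class.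

On a further pair from this class, no correction is applied: the difference at M06-2X/def2-TZVP is taken over at ωB97M-V/def2-TZVP, and eight times out of ten that misses by 0.6 kcal/mol or less; the ranking is kept in 606 of 644 ranked pairs; for a single reaction energy the median shift is 4.2 kcal/mol: at least twice a difference's 0.3 kcal/mol; the 0.6 kcal/mol reflects how the differences scatter, not how accurate either level is.

For this pair the rule is off by 0.2 kcal/mol, a miss within the 0.6 kcal/mol that covers eight pairs in ten; the 4-nitrophenyl member stays the lower member, at M06-2X/def2-TZVP and at ωB97M-V/def2-TZVP.

How often such an estimate holds was counted on some computed cases of the class; for further cases it may hold less often.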